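Ethyl versus acetyl, with one position on the nitrone changed. As drawn, the ethyl member is `CC/[CH:9]=[N+:7](/C)[O-:4].CCO[C:6]#[CH:8]>>CCO[C:6]1=[CH:8][O:4][N:7](C)[C@H:9]1CC` and the acetyl member is `CC(=O)/[CH:9]=[N+:7](/C)[O-:4].CCO[C:6]#[CH:8]>>CCO[C:6]1=[CH:8][O:4][N:7](C)[C@@H:9]1C(C)=O`. The alkyne is the same in both: C6 carries the ethoxy group and C8 carries a hydrogen. On the nitrone, C9 is bonded to N7, and N7 carries a methyl group and O4. The group that varies stands on C9, an atom that gains a bond. Two bonds form, C9-C6 and O4-C8, and they close a five-membered ring. C9-N7 drops to a single bond in the product, and C6-C8 drops from a triple to a double bond.

What would one guess from that alone? The forecaster reasoned that the oxygen on the alkyne would push density into the triple bond. It reasoned that the barrier would then hang mainly on how well the nitrone accepts electrons. An acetyl group on C9 should pull density out of the carbon-nitrogen double bond and should lower the empty orbital of the nitrone. An ethyl group was thought to raise the filled orbital and to do nothing for the empty one. The forecaster concluded that the acetyl member would have the lower barrier. It expected the gap to be moderate because conjugation should also stabilise the acetyl nitrone in its ground state.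

What follows is electronic energy at ωB97M-V/def2-TZVP on geometries from B3LYP-D3(BJ)/def2-SVP in the gas phase, with each barrier counted from the separated molecules, wherever nothing else is named. The blind forecast that the acetyl member would have the lower barrier holds: the barrier in electronic energy above the separated molecules at ωB97M-V/def2-TZVP//B3LYP-D3(BJ)/def2-SVP in the gas phase for the acetyl member, 13.5 kcal/mol, is lower than that for the ethyl member, 14.8 kcal/mol. The size of the gap: the blind forecast of 3.0 kcal/mol for the gap by which the acetyl member would lie below the other, both barriers taken in electronic energy above the separated molecules at ωB97M-V/def2-TZVP//B3LYP-D3(BJ)/def2-SVP in the gas phase, came out 1.7 kcal/mol too large, which counts as a hit.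

Stated from one member to the other, the barrier in electronic energy above the separated molecules at ωB97M-V/def2-TZVP//B3LYP-D3(BJ)/def2-SVP in the gas phase of the ethyl member lies 1.3 kcal/mol above that of the acetyl member. A second pair of barriers sits beside these: the barrier in electronic energy above the separated molecules at B3LYP-D3(BJ)/def2-SVP in the gas phase for the acetyl member, 9.5 kcal/mol, and that for the ethyl member, 9.9 kcal/mol, are about the same.

Now the two transition states, one bond at a time. Bond orders are Wiberg bond orders in the IAO basis, at B3LYP-D3(BJ)/def2-SVP. The varied group stands on C9, and the bond to look at there is C9-C6. The ethyl saddle point has lengths of 2.14 Å for C9-C6 and 2.23 Å for O4-C8 at the transition state of the ethyl member, and the acetyl one has lengths of 2.16 Å for C9-C6 and 2.12 Å for O4-C8 at the transition state of the acetyl member. Side by side, the two members are about the same in the C9-C6 distance and the mean share of their change in bond order that the two forming bonds have made, all at the transition state.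

O4-C8 is the other forming bond, with its oxygen end two bonds from C9. O4-C8 at the transition state of the ethyl member, 2.23 Å, is longer than that bond at the transition state of the acetyl member, 2.12 Å. How evenly do the two bonds form? The synchronicity at the transition state of the ethyl member, 0.88, is smaller than that at the transition state of the acetyl member, 0.98. In the acetyl member taken alone, C9-C6 and O4-C8 are about equally far along at the transition state of the acetyl member. As for the place on the path, the transition state is early in both members. Where the step ends is a separate matter: the reaction energy in electronic energy between the separate, relaxed molecules of the two sides at ωB97M-V/def2-TZVP//B3LYP-D3(BJ)/def2-SVP in the gas phase for the ethyl member, -53.5 kcal/mol, is lower than that for the acetyl member, -51.9 kcal/mol.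

And the O4-C8 distance at the transition state, does it go with the barrier?

In this pair the lower barrier in electronic energy above the separated molecules at ωB97M-V/def2-TZVP//B3LYP-D3(BJ)/def2-SVP in the gas phase goes with the shorter O4-C8 distance at the transition state.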